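Start with the groups, read straight off the drawn reaction: `FC(F)(F)/[C:5]([CH:1]=[CH2:2])=[CH:7]\COC/[CH:8]=[CH:4]/C(F)(F)F>>FC(F)(F)[C:5]1=[CH:1][CH2:2][C@H:4](C(F)(F)F)[C@H:8]2COC[C@H:7]12`. As drawn, from left to right, this step is an intramolecular Diels-Alder reaction.

The reactant is one open chain carrying two trifluoromethyl groups. One sits on C5, an inner carbon of the conjugated stretch C2, C1, C5, C7. Along that stretch, C2 is a bare methylene end, C1 carries one hydrogen, and C5 is double-bonded to C7. The other trifluoromethyl group sits on C4, one carbon of the separate C4-C8 double bond, and C4 and C8 each carry one hydrogen. C7 also carries one hydrogen, and its remaining bond goes to a methylene group. That methylene is bonded to an oxygen, the oxygen to a second methylene, and the second methylene to C8. A three-atom link of carbon, oxygen and carbon therefore joins C7 to C8, and nothing else is attached to it.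

Two bonds form. C2-C4 joins the methylene end to the carbon bearing the trifluoromethyl group, and C7-C8 joins the two carbons that carry the link. In the same step, C2-C1, C5-C7 and C4-C8 each drop to a single bond, and C1-C5 rises to a double bond.

The product `FC(F)(F)[C:5]1=[CH:1][CH2:2][C@H:4](C(F)(F)F)[C@H:8]2COC[C@H:7]12` has two new rings sharing C7-C8: a six-membered carbocycle and a five-membered ring holding the oxygen. C5 now bears its trifluoromethyl group on the new double bond to C1, C2 is a ring methylene, and C4, C8 and C7 are drawn as stereocentres, each bearing one hydrogen.

Barriers from the reactant at its lowest located minimum, in electronic energy, in the gas phase, on geometries optimised at B3LYP-D3(BJ)/def2-SVP. From B3LYP-D3(BJ)/def2-SVP to ωB97M-V/def2-TZVP this step's barrier goes from 15.2 kcal/mol to 21.2 kcal/mol: by +6.0 kcal/mol. For that change the class's median is +5.0 kcal/mol over 329 steps computed alike; eight of ten lie between +4.1 kcal/mol and +6.1 kcal/mol; this step lies inside that span. A next step of this class computed alike: its barrier at B3LYP-D3(BJ)/def2-SVP plus the class's median, give or take 1.1 kcal/mol, is what to expect at ωB97M-V/def2-TZVP: it held in eight of ten or more of these steps. For this step too the sum came within the allowance: 20.2 kcal/mol, 1.0 kcal/mol from its barrier at ωB97M-V/def2-TZVP.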